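`Cl[c:5]1o[cH:1][cH:6][cH:4]1.O=C/[CH:9]=[CH:8]/C(F)(F)F`

Two new bonds have to be made in this step: C5-C9 forms and C1-C8 forms. No bond of the drawn structures is broken outright. The furan `Cl[c:5]1o[cH:1][cH:6][cH:4]1` carries chlorine on C5, next to the ring oxygen, and C1 stands on the other side of that oxygen. The alkene `O=C/[CH:9]=[CH:8]/C(F)(F)F` bears the aldehyde group on C9 and the trifluoromethyl group on C8. Within the furan, C5-C4 drops to a single bond and C6-C1 drops to a single bond, while C4-C6 rises to a double bond. In the alkene, C9-C8 drops to a single bond. The product `O=C[C@H:9]1[C@@:5]2(Cl)O[C@H:1]([CH:6]=[CH:4]2)[C@@H:8]1C(F)(F)F` is an oxygen-bridged bicycle that keeps chlorine on the bridgehead C5. At the transition state the reacting atoms form a ring of six atoms, in the exo arrangement, with the enal s-cis.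

How high is the saddle point, and from where is its height counted? What does the same saddle point give at other levels of theory, and in a continuum solvent? A convention comes before any number: what follows is electronic energy at ωB97M-V/def2-TZVP on geometries from B3LYP-D3(BJ)/def2-SVP in the gas phase wherever nothing else is named, with each barrier counted from the separated molecules. For this cycloaddition the calculation gives a barrier in electronic energy above the separated molecules at ωB97M-V/def2-TZVP//B3LYP-D3(BJ)/def2-SVP in the gas phase that comes to 15.3 kcal/mol.

The starting point of the count is the next thing to vary. The same saddle point then shows a barrier in electronic energy above the complex of the two partners at ωB97M-V/def2-TZVP//B3LYP-D3(BJ)/def2-SVP in the gas phase that comes to 20.2 kcal/mol. At the level of the geometries, counted from the complex of the two partners the barrier in electronic energy at B3LYP-D3(BJ)/def2-SVP in the gas phase is 8.1 kcal/mol higher than counted from the separated molecules. Keep basis-set superposition in mind: with a double-zeta basis, partners that sit close use each other's basis functions, so the complex and the saddle point both come out a few kcal/mol too low relative to the separated molecules.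

The level of theory is varied next, with the structures kept fixed. Set side by side, on the geometries optimised at B3LYP-D3(BJ)/def2-SVP, the saddle point's and those of the minima on both sides, the barrier in electronic energy above the separated molecules in the gas phase comes to 9.8 kcal/mol at B3LYP-D3(BJ)/def2-SVP, 11.0 kcal/mol at M06-2X/6-31G(d), 15.4 kcal/mol at M06-2X/def2-TZVP, 18.2 kcal/mol at ωB97X-D/def2-TZVP and 15.3 kcal/mol at ωB97M-V/def2-TZVP. Each shift is counted against the level of the geometries. For the pair with the double-zeta basis, going from B3LYP-D3(BJ)/def2-SVP to M06-2X/6-31G(d)//B3LYP-D3(BJ)/def2-SVP, in electronic energy in the gas phase, raises the barrier, counted from the separated molecules, by 1.3 kcal/mol. With the same functional in the triple-zeta basis, going from B3LYP-D3(BJ)/def2-SVP to M06-2X/def2-TZVP//B3LYP-D3(BJ)/def2-SVP, in electronic energy in the gas phase, raises the barrier, counted from the separated molecules, by 5.6 kcal/mol. For the range-separated functional, going from B3LYP-D3(BJ)/def2-SVP to ωB97X-D/def2-TZVP//B3LYP-D3(BJ)/def2-SVP, in electronic energy in the gas phase, raises the barrier, counted from the separated molecules, by 8.5 kcal/mol.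

The medium comes at the end, in two solvents and two continuum models. For toluene, going from the gas phase to a conductor-like polarizable continuum model of toluene at B3LYP-D3(BJ)/def2-SVP, in electronic energy, moves the barrier, counted from the separated molecules, by 0.2 kcal/mol, which counts as about the same, and going from the gas phase to the SMD (solvation model based on density) continuum model of toluene at B3LYP-D3(BJ)/def2-SVP, in electronic energy, moves the barrier, counted from the separated molecules, by 0.2 kcal/mol, which counts as about the same. For acetonitrile, going from the gas phase to a conductor-like polarizable continuum model of acetonitrile at B3LYP-D3(BJ)/def2-SVP, in electronic energy, moves the barrier, counted from the separated molecules, by 0.4 kcal/mol, which counts as about the same, and going from the gas phase to the SMD (solvation model based on density) continuum model of acetonitrile at B3LYP-D3(BJ)/def2-SVP, in electronic energy, moves the barrier, counted from the separated molecules, by 0.3 kcal/mol, which counts as about the same.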